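`C[C:1]#[C:8][CH2:5][O:4][S@:7](=O)c1ccccc1F`

What changes between the atoms in this sulfinate, and what does its barrier tell me about a next step of the same class?

Start with the groups at the reacting atoms. C1 carries a methyl group and is triple-bonded to C8. C8 is bonded to the methylene carbon C5, and C5 carries O4. O4 links C5 to S7, and S7 is a stereocentre as drawn, bearing a second oxygen, doubly bonded, and a phenyl ring with fluorine on the carbon next to the one bonded to S7. Here is the reaction: `C[C:1]#[C:8][CH2:5][O:4][S@:7](=O)c1ccccc1F>>C[C:1](=[C:8]=[CH2:5])[S:7](=O)(c1ccccc1F)=[O:4]`.

The step drawn here, read from left to right, is a [2,3] rearrangement of a propargyl sulfinate to an allenyl sulfone.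

Now the bonds. C1-S7 forms as a new bond and C5-O4 breaks. C8-C5 rises to a double bond, O4-S7 rises to a double bond, and C1-C8 drops to a double bond. At the saddle point the reacting atoms C1, C8, C5, O4 and S7 form a ring of five atoms. In the product, C8 is the centre of an allene unit with a methylene end at C5, C1 bears the methyl group and the sulfur, and S7 is a sulfone sulfur with two doubly bonded oxygens.

The geometries come from B3LYP-D3(BJ)/def2-SVP; the barriers, electronic energies in the gas phase, count from the reactant at its lowest located minimum.

37.3 kcal/mol at B3LYP-D3(BJ)/def2-SVP, 35.4 kcal/mol at ωB97M-V/def2-TZVP: this step's barrier moves by -1.9 kcal/mol between the two.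

In its class the 85 steps computed alike have a median move of -4.6 kcal/mol; between -6.4 kcal/mol and +0.5 kcal/mol fall eight of ten moves: this step lies inside that span.

A median move of -4.6 kcal/mol is less than the scatter around it: the allowance counts for more than the median; the ωB97M-V/def2-TZVP barrier of a next step computed alike is estimated from its B3LYP-D3(BJ)/def2-SVP barrier by adding the class's median, and 5.1 kcal/mol is the allowance: eight of ten or more of the counted steps lay inside.

If nothing is added, this step's barrier at B3LYP-D3(BJ)/def2-SVP is 1.9 kcal/mol off the one at ωB97M-V/def2-TZVP; the sum comes to 32.7 kcal/mol with the median, 2.7 kcal/mol away: within the allowance; here the barrier at B3LYP-D3(BJ)/def2-SVP taken as it is lies nearer than the sum.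

None of the 85 steps counted is this step.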